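The forecaster in this case could see the two structures, the bonds that change, the level of theory and the medium; it could see no number of the calculation, neither an energy nor a distance. Partner A is `C[c:8]1[n:7][cH:4][cH:5][n:2][n:10]1`, which bears N2, C4, C5, N7, C8 and N10, and partner B is `[CH2:6]=[C:11](C)C1CC1`, which bears C6 and C11. Partner A is a six-membered ring of three carbons and three nitrogens. C8 carries a methyl group and lies between N7 and N10, while C5 carries a hydrogen and is joined to C4 and N2. Partner B has a double bond between C11 and the methylene end C6, and C11 also bears a methyl group and a cyclopropyl group. Two bonds form, C5-C6 and C8-C11, so C8 and C5 become the bridgeheads of a bicyclic product. In that product as drawn, N10-N2 and N7-C4 are double bonds, and C11-C6 has dropped to a single bond. How far each bond had come at the transition state, and how high the barrier stood, lay outside the forecaster's view.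

The forecaster reasoned that C5-C6 would join a ring carbon bearing only hydrogen to the unsubstituted end of partner B, and that this open end should close furthest at the transition state. The forecaster argued that C8-C11 would bring two substituted centres towards each other. It expected that bond to stay clearly longer, and it thought the cyclopropyl group would favour positive character on C11. For the barrier, the forecaster assumed that partner A would have no activation beyond its ring nitrogens. It reasoned that the methyl group on C8 would weaken the ring slightly as an acceptor, and that the alkyl groups of partner B would activate it only modestly. It thought that disrupting the electronic system of the ring would also have to be paid for. The forecaster concluded with an estimate of the barrier above the complex of the two partners. The forecaster judged that one bond closing further than the other would still leave the geometry as a whole between reactants and product, which it expected to make the transition state central.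

The calculation locates a saddle point with a single imaginary frequency of 529i cm-1. At the methylene end the optimised structure has a C5-C6 distance of 1.98 Å at the transition state. The forecast of 2.15 Å for C5-C6 came out 0.17 Å too long. At the substituted end it has a C8-C11 distance of 2.38 Å. The forecast of 2.45 Å for C8-C11 came out 0.07 Å too long, which counts as a hit. The path ends with a C5-C6 distance of 1.55 Å at the product end of the path and a C8-C11 distance of 1.60 Å.

Turning from distances to bonding, by bond order is meant the Wiberg bond order in the IAO basis, by charge the IAO charge, at B3LYP-D3(BJ)/def2-SVP. The saddle point carries a C5-C6 bond order of 0.49 at the transition state and a C8-C11 bond order of 0.28. C5-C6 stands at 52% of its change in bond order, and C8-C11 stands at 32% of its change in bond order. On average the two forming bonds stand at 42% of their change in bond order, with a synchronicity of 0.76 at the transition state. The blind forecast that the transition state would be central holds: the transition state is central. Along the path the bonds change in one stage. Of the stretching of the two forming bonds in the imaginary mode, C5-C6 makes up 74%.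

The remaining bonds belong to the same structure. Within partner A the calculation has an N10-N2 bond order of 1.61 at the transition state and an N7-C4 bond order of 1.62. The ring also has a C8-N10 bond order of 1.24 and a C8-N7 bond order of 1.24. Around C5 stand an N2-C5 bond order of 1.19 and a C4-C5 bond order of 1.17. In partner B the saddle point has a C11-C6 bond order of 1.41. Between the partners, partner B has given up 0.14 e of charge at the transition state, and partner A has taken up 0.14 e of charge at the transition state.

For the energies of the step, unless something else is named, an energy here is an electronic energy at ωB97M-V/def2-TZVP on geometries from B3LYP-D3(BJ)/def2-SVP in the gas phase, and a barrier is counted from the complex of the two partners. The step as a whole has a reaction energy in electronic energy between the minima at the two ends of the path at ωB97M-V/def2-TZVP//B3LYP-D3(BJ)/def2-SVP in the gas phase that comes to -9.0 kcal/mol. Reshaping the partners has its price: the electronic distortion energy of partner B at B3LYP-D3(BJ)/def2-SVP in the gas phase, 15.6 kcal/mol, is smaller than that of partner A, 23.6 kcal/mol. The 23.6 kcal/mol of electronic energy to distort partner A, the 15.6 kcal/mol of electronic energy to distort partner B and the electronic interaction energy of -20.8 kcal/mol between them add up to the barrier of 18.4 kcal/mol in electronic energy above the separated molecules at B3LYP-D3(BJ)/def2-SVP in the gas phase. The step carries a barrier in electronic energy above the complex of the two partners at ωB97M-V/def2-TZVP//B3LYP-D3(BJ)/def2-SVP in the gas phase that comes to 28.8 kcal/mol. The blind forecast of 26.0 kcal/mol for the barrier in electronic energy above the complex of the two partners at ωB97M-V/def2-TZVP//B3LYP-D3(BJ)/def2-SVP in the gas phase came out 2.8 kcal/mol too low.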